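You have one pair of starting molecules here and four ways to join them. The partners are the diene `Cl[C:1]1=[CH:9]C[CH:6]=[CH:8]1` and the aldehyde `CCC[CH:3]=[O:4]`. What can you read off the drawing? In the five-membered ring, C1 carries the chlorine, C9 and C6 are the two ends of the diene, and C1 and C8 are its inner carbons. In the aldehyde, C3 carries the propyl group and O4 is the oxygen.

So where does the fork lie? C3 must bond to one end of the diene and O4 to the other. On the meta paths C9-C3 forms and C6-O4 forms, as drawn in `Cl[C:1]1=[CH:9]C[CH:6]=[CH:8]1.CCC[CH:3]=[O:4]>>CCC[C@@H:3]1[C@@H:9]2C[C@@H:6]([CH:8]=[C:1]2Cl)[O:4]1`. On the para paths C6-C3 forms and C9-O4 forms, as drawn in `Cl[C:1]1=[CH:9]C[CH:6]=[CH:8]1.CCC[CH:3]=[O:4]>>CCC[C@H:3]1[C@@H:6]2C[C@@H:9]([C:1](Cl)=[CH:8]2)[O:4]1`. Each of these two orientations then comes under two names, endo and exo, with propyl as the reference group. That gives four paths: exo meta, endo meta, endo para and exo para.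

On all four, the drawing shows the same changes elsewhere: C1-C8 rises to a double bond, C9-C1 drops to a single bond, C8-C6 drops to a single bond, and C3-O4 drops to a single bond. At the transition state of each path the reacting atoms form a ring of six atoms. Two questions stay open. How far has each new bond come at the transition state? And how high is the barrier on each path?

To follow the bonds, keep one convention in mind: bond orders are Wiberg bond orders in the IAO basis, at B3LYP-D3(BJ)/def2-SVP. Take the exo meta path: C9-C3 has covered 55% of the way to its product bond order at the transition state of the exo meta path, and C6-O4 has covered 34% of the way to its product bond order. The two forming bonds have made 44% of their change in bond order on average, and this structure has a synchronicity of 0.76 at the transition state of the exo meta path.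

Now the same two bonds under the other name, on the way to `CCC[C@H:3]1[O:4][C@H:6]2[CH:8]=[C:1](Cl)[C@@H:9]1C2`. Here C9-C3 has covered 53% of the way to its product bond order at the transition state of the endo meta path, and C6-O4 has covered 36% of the way to its product bond order. The two forming bonds have made 44% of their change in bond order on average, and this structure has a synchronicity of 0.81 at the transition state of the endo meta path.

Switch the orientation, and the new carbon-carbon bond lands on C6. Then C6-C3 has covered 53% of the way to its product bond order at the transition state of the endo para path, and C9-O4 has covered 38% of the way to its product bond order. The two forming bonds have made 46% of their change in bond order on average, and this structure has a synchronicity of 0.84 at the transition state of the endo para path. The last of the four stands beside it: C6-C3 has covered 53% of the way to its product bond order at the transition state of the exo para path, and C9-O4 has covered 37% of the way to its product bond order. The two forming bonds have made 45% of their change in bond order on average, and this structure has a synchronicity of 0.82 at the transition state of the exo para path.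

For the second question you need energies. What follows is electronic energy at ωB97M-V/def2-TZVP on geometries from B3LYP-D3(BJ)/def2-SVP in the gas phase, with each barrier counted from the separated molecules, wherever nothing else is named. How high, then, are the four transition states? In the calculation, in rising order of the barrier in electronic energy above the separated molecules at ωB97M-V/def2-TZVP//B3LYP-D3(BJ)/def2-SVP in the gas phase: the endo meta path, 20.2 kcal/mol; the exo meta path, 21.6 kcal/mol; the endo para path, 22.9 kcal/mol; the exo para path, 24.2 kcal/mol.

Put the two meta paths side by side: the barrier in electronic energy above the separated molecules at ωB97M-V/def2-TZVP//B3LYP-D3(BJ)/def2-SVP in the gas phase of the exo meta path lies 1.4 kcal/mol above that of the endo meta path. The endo meta path is favoured over the exo meta path, of the paths computed. For the two endo paths, the barrier in electronic energy above the separated molecules at ωB97M-V/def2-TZVP//B3LYP-D3(BJ)/def2-SVP in the gas phase of the endo meta path lies 2.7 kcal/mol below that of the endo para path. The whole series spans a range of 4.0 kcal/mol between the lowest and the highest value of the barrier in electronic energy above the separated molecules at ωB97M-V/def2-TZVP//B3LYP-D3(BJ)/def2-SVP in the gas phase in the series.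

Where on the path do these transition states stand? The transition state is central in all four paths. And which new bond has come further on the meta paths? C9-C3 is further along than C6-O4 at the transition state of the endo meta path, and at the transition state of the exo meta path, C6-O4 is less advanced than C9-C3.

What of the reaction energies? The meta pair shows a reaction energy of -12.3 kcal/mol in electronic energy between the separate, relaxed molecules of the two sides at ωB97M-V/def2-TZVP//B3LYP-D3(BJ)/def2-SVP in the gas phase on the endo meta path, beside a reaction energy of -11.6 kcal/mol in electronic energy between the separate, relaxed molecules of the two sides at ωB97M-V/def2-TZVP//B3LYP-D3(BJ)/def2-SVP in the gas phase on the exo meta path. The para pair shows a reaction energy of -11.2 kcal/mol in electronic energy between the separate, relaxed molecules of the two sides at ωB97M-V/def2-TZVP//B3LYP-D3(BJ)/def2-SVP in the gas phase on the endo para path, beside a reaction energy of -10.9 kcal/mol in electronic energy between the separate, relaxed molecules of the two sides at ωB97M-V/def2-TZVP//B3LYP-D3(BJ)/def2-SVP in the gas phase on the exo para path.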